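`CC[n:1]1[n:8][c:2](-c2cccc(C(F)(F)F)c2)[o:3][c:5]1=O`

An ethyl group sits on N1 and a phenyl ring sits on C2, and that phenyl ring carries a trifluoromethyl group at a meta position: `CC[n:1]1[n:8][c:2](-c2cccc(C(F)(F)F)c2)[o:3][c:5]1=O>>CC[N-:1][N+:8]#[C:2]c1cccc(C(F)(F)F)c1.O=[C:5]=[O:3]`. The step drawn here, read from left to right, is a loss of carbon dioxide from a 1,3,4-oxadiazol-2(3H)-one to a nitrile imine. On the left stands one molecule, built around a five-membered ring. Its ring atoms run N1, N8, C2, O3, C5 and back to N1. C5 is a carbonyl carbon, with a double bond to an unlabelled oxygen outside the ring, and N8 is drawn with a double bond to C2. On the right stand two separate molecules. The larger one is an open chain that runs from N1 through N8 to C2. The smaller one is carbon dioxide, made up of C5, O3 and the unlabelled oxygen, so the ring oxygen and the carbonyl oxygen end up on the same carbon. Two ring bonds are gone on the right: C2-O3 and N1-C5. C5 and O3 are the neighbouring pair between those two breaks. No pair of atoms that stood apart on the left is newly joined on the right. What is new lies in the multiple bonds: C2-N8, a double bond in the ring, is drawn as a triple bond in the chain, and C5-O3 rises to a double bond in carbon dioxide. The left side is drawn with no formal charges, while the chain has a minus charge on N1 and a plus charge on N8. The class is one in which one molecule becomes two; a reaction energy here is the product side's energy less the reactant side's, taken between the separate, relaxed molecules of the two sides; everything here is at B3LYP-D3(BJ)/def2-SVP in the gas phase, the geometries and harmonic frequencies too; 298.15 K, every species an ideal gas at 1 atm. The correction of this step is -16.2 kcal/mol: its reaction energy is 50.0 kcal/mol in electronic energy and 33.8 kcal/mol in free energy. -13.5 kcal/mol is the entropy term by itself: splitting one molecule into two trades vibration for translation and rotation; the rest of the correction, -2.7 kcal/mol, is zero-point energy and thermal enthalpy. Over all 8,144 computed steps in which one molecule becomes two, whatever their class, none larger than 24 non-hydrogen atoms, the median correction is -15.1 kcal/mol, four in five from -17.1 kcal/mol to -13.3 kcal/mol; for a similar step of a class not counted here: take 15.1 kcal/mol off its electronic reaction energy; margin 2.0 kcal/mol. The margin is too narrow for some kinds of splitting, though, which take off about 18 kcal/mol. Set apart as this class, 111 counted steps show a median correction of -16.4 kcal/mol, with -16.9 kcal/mol to -15.7 kcal/mol for four in five; the step told here stands inside that range. To estimate the reaction energy in free energy of a further step of this class, take 16.4 kcal/mol off its electronic reaction energy and allow 0.7 kcal/mol (how far that range reaches from its median); neither margin says how accurate a reaction energy is at this level: each measures the spread of the correction. The coarser rule, worked on this step, gives 34.9 kcal/mol where the calculation has 33.8 kcal/mol: 1.1 kcal/mol apart, inside the coarser rule's margin of 2.0 kcal/mol. By the class's median, 50.0 kcal/mol less 16.4 kcal/mol, the estimate for this step is 33.6 kcal/mol: a gap of 0.2 kcal/mol to the computed 33.8 kcal/mol, inside the class's margin of 0.7 kcal/mol; here the class's rule comes nearer.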